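We put the reaction on the board as drawn: `[H]/[N:3]=[CH:9]/C(O)[C:8](N)([OH:2])[C:4](=C)O>>C=[C:4](O)[CH:9](C(O)[C:8](N)=[O:2])[NH2:3]`. Which bond has come furthest at the transition state: the one between the hydroxyl oxygen and its hydrogen on the amino-bearing carbon, or a carbon-carbon bond to the enol carbon?

We have an open chain with an imine at one end, an enol at the other, and two hydroxyl-bearing carbons between them. C9-C4 and N3-H2 form, C8-C4 and O2-H2 break.

Reactant end of the path, transition state, product end: in that order, the Wiberg orders (IAO basis, at B3LYP-D3(BJ)/def2-SVP) of the bonds that change: C9-C4 0.00, 0.28, 0.97; N3-H2 0.08, 0.75, 0.90; C8-C4 0.94, 0.52, 0.00; O2-H2 0.78, 0.13, 0.02; C8-O2 0.97, 1.39, 1.71; C9-N3 1.97, 1.50, 1.04.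

The hydroxyl hydrogen H2 sits on O2 on the left of the arrow and on the imine nitrogen N3 on the right, and among the bonds that form or break the one furthest along at the transition state is O2-H2, which breaks, at 84% of its change in bond order; the one least far along is C9-C4, which forms, at 29%. Over the bonds that form or break (C9-C4, N3-H2, C8-C4 and O2-H2), and not over those that only change their order, the synchronicity at the transition state comes to 0.74; at 1 all of them would have gone through the same share of their change in bond order. The transition state has a single imaginary frequency of 636i cm-1; of the stretching of the four forming and breaking bonds in that mode C8-C4 makes up the largest share, 43%.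

In e, and once more in the order reactant end of the path, transition state, product end, the named atoms bear these IAO charges, at B3LYP-D3(BJ)/def2-SVP: C4 0.18, 0.05, 0.18; C8 0.29, 0.36, 0.41; O2 -0.56, -0.59, -0.48; H2 0.34, 0.29, 0.25; N3 -0.41, -0.38, -0.55; C9 0.06, 0.10, -0.01.

We look at C4, the enol carbon that bears a hydroxyl group and the terminal methylene; it leaves the amino-bearing carbon C8 and arrives at the former imine carbon C9. In the calculation, at the transition state C4 is more negative than at the reactant end of the path, by 0.13 e, and than at the product end, by 0.13 e. Reactant end of the path, transition state, product end: in that order, the sum of the Wiberg orders of the changing bonds that end at one atom: C4 (C9-C4 and C8-C4): 0.94, 0.80, 0.97, the transition state's the lowest of the three. Of every 100 named atoms, in the steps computed for this set as this one was, that have two or more changing bonds and are more negative at the transition state than at either end of the path, the sum of these bonds' orders is lowest at the transition state, by 0.10 or more against both ends, in 95, neither lowest nor highest by that much in 5, and highest in 0; C4 is one of the 95 with the lowest sum at the transition state.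

For this migration of the enol group with its transfer of H2, the calculation gives a barrier of 56.4 kcal/mol in electronic energy above the minimum at the reactant end of the path at ωB97M-V/def2-TZVP//B3LYP-D3(BJ)/def2-SVP in the gas phase.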